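`C[N:8]=[CH2:6].C/[CH:4]=[CH:5]\C`

Which bonds among C6, C4, N8 and C5 have to be made and broken in `C[N:8]=[CH2:6].C/[CH:4]=[CH:5]\C>>C[N:8]1[CH2:6][CH:4](C)[CH:5]1C`? Sorted by what happens to the bonds, this step stands with steps that start from two molecules, from a public data set, recomputed alike, in which likewise a carbon-carbon bond forms, a carbon-nitrogen bond forms, a carbon-carbon double bond becomes a single bond and a carbon-nitrogen double bond becomes a single bond. For the class it counts which bonds change and which of them share an atom, nothing else in the molecules; no member has more than 10 non-hydrogen atoms.

What are the two molecules? One partner is an imine: C6 is a methylene end, doubly bonded to N8, and N8 carries a methyl group. The other is an alkene: C4 and C5 are joined by the double bond, each bears one hydrogen and one methyl group, and the drawing sets the two methyl groups cis. Where do you join them? C6-C4 forms, linking the methylene end of the imine to one alkene carbon, and N8-C5 forms, linking the nitrogen to the other. And what becomes of the two double bonds? C5-C4 drops to a single bond, and C6-N8 drops to a single bond. How many atoms take part at the saddle point? There the reacting atoms form a ring of four atoms: C6, C4, C5 and N8. What is new in the product? You now have a four-membered ring, an azetidine: N8 bears its methyl group and two ring carbons, C6 is a ring methylene, and C4 and C5 each bear a methyl group and one hydrogen.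

The geometries come from B3LYP-D3(BJ)/def2-SVP; the barriers, electronic energies in the gas phase, count from the separated molecules. -6.5 kcal/mol: by so much this step's barrier moves from B3LYP/def2-SVP, 70.4 kcal/mol, to B3LYP-D3(BJ)/def2-SVP, 63.9 kcal/mol. In its class, 85 steps computed alike, the same change comes to -7.2 kcal/mol in the median and to between -8.4 kcal/mol and -5.9 kcal/mol in eight of ten: this step lies inside that span. Take the barrier at B3LYP/def2-SVP of a next step computed alike and add the median of its class; the barrier at B3LYP-D3(BJ)/def2-SVP should lie within 1.3 kcal/mol of that: the sum lay that near in eight of ten or more of the steps counted. Taken as it is, this step's barrier at B3LYP/def2-SVP misses the one at B3LYP-D3(BJ)/def2-SVP by 6.5 kcal/mol; the sum with the median, 63.2 kcal/mol, is 0.7 kcal/mol off, within the allowance. This step is itself among the 85 steps counted.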